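What can be trusted before any number is called in? The drawings. The azide `N#CC[N:9]=[N+:2]=[N-:6]` has a cyanomethyl group on N9, the nitrogen at one end of its chain of three. N2 stands in the middle of that chain, and N6 stands at the open end with no substituent. The alkene `CC(=O)OC[C:5]1=[CH:1]CCC1` is a five-membered ring whose double bond joins C5 to C1. C5 carries the acetoxymethyl group, and C1 carries one hydrogen. The two ends of the alkene differ, and so do the two ends of the azide. What, then, can the pair make?

One pairing, `N#CC[N:9]=[N+:2]=[N-:6].CC(=O)OC[C:5]1=[CH:1]CCC1>>CC(=O)OC[C@:5]12CCC[C@H:1]1[N:9](CC#N)[N:2]=[N:6]2`, forms N9-C1 and N6-C5, with the acetoxymethyl-bearing carbon at the terminal nitrogen. The other pairing, `N#CC[N:9]=[N+:2]=[N-:6].CC(=O)OC[C:5]1=[CH:1]CCC1>>CC(=O)OC[C@:5]12CCC[C@H:1]1[N:6]=[N:2][N:9]2CC#N`, forms N9-C5 and N6-C1, with the acetoxymethyl-bearing carbon at the substituted nitrogen. On either path two bonds form, and C1-C5 and N2-N9 each drop to a single bond. Each product holds a new ring of five atoms, made of C1, C5 and the three nitrogens.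

What could be expected from the structures alone? The forecaster reasoned that the cyano group would make the azide somewhat electron-poor. It reasoned that positive character would develop at C5 in the transition state. The forecaster argued that this tertiary centre would be best stabilised when paired with the alkyl-bearing N9. It expected N6 to reach for C1. The forecaster judged that the cyanomethyl arm beside the quaternary C5 should carry a penalty, but that the electronic preference would outweigh it. The forecaster expected that the path joining N9 to C5 and N6 to C1 would have the lower barrier.

The setting, unless another is named: electronic energy, ωB97M-V/def2-TZVP//B3LYP-D3(BJ)/def2-SVP, the gas phase, with a barrier measured from the separated molecules. On the two barriers, the blind forecast that the acetoxymethyl-bearing carbon at substituted nitrogen path would have the lower barrier does not hold: the barrier in electronic energy above the separated molecules at ωB97M-V/def2-TZVP//B3LYP-D3(BJ)/def2-SVP in the gas phase on the acetoxymethyl-bearing carbon at substituted nitrogen path, 15.8 kcal/mol, and that on the acetoxymethyl-bearing carbon at terminal nitrogen path, 14.9 kcal/mol, are about the same.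

A barrier describes only the height of the saddle point. By bond order is meant the Wiberg bond order in the IAO basis, at B3LYP-D3(BJ)/def2-SVP. The reacting atoms form a ring of five atoms at each transition state. How far have the new bonds got there? N9-C5 has covered 29% of the way to its product bond order at the transition state of the acetoxymethyl-bearing carbon at substituted nitrogen path, and N6-C1 has covered 36% of the way to its product bond order. On the path that joins N9 to C1, N9-C1 has covered 28% of the way to its product bond order at the transition state of the acetoxymethyl-bearing carbon at terminal nitrogen path, and N6-C5 has covered 32% of the way to its product bond order.

Where does that put each saddle point on its path? The transition state is early in both paths. Do the two paths differ in character at that point? The two paths are about the same in the mean share of their change in bond order that the two forming bonds have made and the synchronicity, all at the transition state.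

Back to the energies: how wide is the gap? The barrier in electronic energy above the separated molecules at ωB97M-V/def2-TZVP//B3LYP-D3(BJ)/def2-SVP in the gas phase of the acetoxymethyl-bearing carbon at terminal nitrogen path and that of the acetoxymethyl-bearing carbon at substituted nitrogen path lie 0.9 kcal/mol apart, which counts as about the same. What may be said of the pair? The acetoxymethyl-bearing carbon at terminal nitrogen path and the acetoxymethyl-bearing carbon at substituted nitrogen path lie too close to name a winner.

Does the closeness of the barriers depend on the level of theory? The barrier in electronic energy above the separated molecules at B3LYP-D3(BJ)/def2-SVP in the gas phase on the acetoxymethyl-bearing carbon at substituted nitrogen path, 8.0 kcal/mol, and that on the acetoxymethyl-bearing carbon at terminal nitrogen path, 7.8 kcal/mol, are about the same. One further check concerns the products. The reaction energy in electronic energy between the separate, relaxed molecules of the two sides at ωB97M-V/def2-TZVP//B3LYP-D3(BJ)/def2-SVP in the gas phase on the acetoxymethyl-bearing carbon at terminal nitrogen path, -39.2 kcal/mol, is lower than that on the acetoxymethyl-bearing carbon at substituted nitrogen path, -37.9 kcal/mol.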